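As drawn, the reactant `C=[C:7]1N[CH:2]=[CH:5][C:6]1=[O:1]` is a five-membered ring. C7 carries an exocyclic methylene group and is bonded to the ring nitrogen on one side and to the carbonyl carbon C6 on the other. C6 bears O1 and is bonded to C5, and C5 is joined by a double bond to C2, which in turn is bonded to the nitrogen. In the product `C=[C:7]1N[CH:2]1[CH:5]=[C:6]=[O:1]` the nitrogen, C7 and C2 make up a three-membered ring that keeps the exocyclic methylene group, while C5, C6 and O1 hang from C2 as a ketene chain. Two events define the step: C6-C7 breaks and C7-C2 forms. Alongside them, C2-C5 drops to a single bond and C6-C5 rises to a double bond.

From the structures alone, the forecaster reasoned that a conjugated ring would be exchanged for a small ring with an exocyclic double bond and a ketene. It reasoned that the step should therefore cost energy overall, so that the transition state would be late. The forecaster judged the cleavage of C6-C7 to be the hard part. It thought that closure onto C2 could come only once C6-C7 was essentially gone, so breaking was expected to precede forming. The path would then pass one transition state, the forecaster argued, but would run in two stages, cleavage and then closure. The forecaster assumed that the nitrogen lone pair would give some help to the fragmenting framework, and it concluded that the barrier should still be high.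

Following the computed path requires two conventions. For energies: unless something else is named, an energy here is an electronic energy at B3LYP-D3(BJ)/def2-SVP in the gas phase, and a barrier is counted from the minimum at the reactant end of the path. For the bonds: by bond order is meant the Wiberg bond order in the IAO basis, by charge the IAO charge.

The thing to look at on the way from the reactant end is the pair of distances from C7, one to C6 and one to C2. In the calculation, at 25% of the stretch of the path in which the bonds change the electronic energy at B3LYP-D3(BJ)/def2-SVP in the gas phase is 65.5 kcal/mol above the minimum at the reactant end of the path, with C7-C2 at 1.94 Å (bond order 0.11), C6-C7 at 1.80 Å (0.75).

The next place to inspect the same two contacts is the top of the profile. There, at 57% of that stretch the energy is 93.9 kcal/mol, with C7-C2 at 1.72 Å (bond order 0.57), C6-C7 at 2.02 Å (0.38). The optimised saddle point defines a 93.9 kcal/mol barrier in electronic energy above the minimum at the reactant end of the path at B3LYP-D3(BJ)/def2-SVP in the gas phase; a single-point refinement on the same geometry yields a 91.4 kcal/mol barrier in electronic energy above the minimum at the reactant end of the path at ωB97M-V/def2-TZVP//B3LYP-D3(BJ)/def2-SVP in the gas phase. Regarding the height, the blind forecast of 55.0 kcal/mol for the barrier in electronic energy above the minimum at the reactant end of the path at B3LYP-D3(BJ)/def2-SVP in the gas phase was 38.9 kcal/mol too low.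

Where along the bond changes does this saddle point lie? On its position, the blind forecast that the transition state would be late does not hold: judged by how far the bond changes have come, the transition state is central.

How the path is divided is a separate matter: the forecast that the path would run in two stages does not hold: the path runs in one stage.

What remains is the sequence of the two bonds at C7. The forecast that C6-C7 would change before C7-C2 along the path has the bond orders leaning in its favour: they put C6-C7 ahead, though not by enough on every measure for a firm call.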